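The ethyl member: `CC/[CH:1]=[CH:6]/[CH:2]=[CH2:7].O=[N+]([O-])[C:8]#[C:5]C(F)(F)F>>CC[C@@H:1]1[CH:6]=[CH:2][CH2:7][C:5](C(F)(F)F)=[C:8]1[N+](=O)[O-]`

The methoxy member: `CO/[CH:1]=[CH:6]/[CH:2]=[CH2:7].O=[N+]([O-])[C:8]#[C:5]C(F)(F)F>>CO[C@@H:1]1[CH:6]=[CH:2][CH2:7][C:5](C(F)(F)F)=[C:8]1[N+](=O)[O-]`

Taken from left to right as drawn, each of the two reactions is a Diels-Alder reaction with an alkyne as the dienophile.

One group is swapped between the two: the ethyl member has an ethyl group on C1, and the methoxy member has a methoxy group on C1, attached through its oxygen. The rest of the account goes for both members. Left-hand side: two separate molecules. One is an open-chain diene, with double bonds C6-C1 and C7-C2 and a methylene end at C7. The other is the alkyne, with the triple bond C5-C8, a nitro group on C8 and a trifluoromethyl group on C5. Right-hand side: one molecule, containing a six-membered carbon ring that runs C1, C6, C2, C7, C5, C8. Two bonds form, both single: C7-C5 and C1-C8. They are what closes the ring. No bond breaks outright. C6-C1 drops to a single bond, C7-C2 drops to a single bond, C5-C8 drops to a double bond, and C2-C6 rises to a double bond. Now the swapped group: it sits directly on C1, an atom whose bonds change, on both sides. On the left, C1 is the diene terminus at the far end from C7. On the right, C1 is a ring carbon bearing one hydrogen, bonded to C6 and C8, and the nitro-bearing C8 is its ring neighbour.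

The structures of reactants and products were optimised once, at B3LYP-D3(BJ)/def2-SVP, and their harmonic frequencies come from that level too; the reaction energies compared come from the single level B3LYP-D3(BJ)/def2-SVP, for the gas phase; which member has the lower, that is the more negative, reaction energy is said only for differences above 1.0 kcal/mol; one definition serves both members: right-hand side less left-hand side, taken between the separate, relaxed molecules of the two sides; each free energy is that of ideal gases at 1 atm and 298.15 K; both reactions join two molecules into one; the entropy lost with the free motion of two molecules enters only the free energy, with a plus sign.

The reaction energies in electronic energy are -87.0 kcal/mol (the ethyl member) and -80.6 kcal/mol (the methoxy member); the difference comes to 6.4 kcal/mol, and the lower value belongs to the ethyl member.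

In free energy the ethyl member shows a reaction energy of -66.6 kcal/mol, the methoxy member one of -60.9 kcal/mol, so that the ethyl member lies 5.7 kcal/mol lower.

Subtracting the ethyl member's reaction energy from the methoxy member's gives the energy of a formal exchange: the methoxy member's reaction forwards, the ethyl member's backwards.

The shifts from electronic energy to free energy are +20.4 kcal/mol (the ethyl member) and +19.7 kcal/mol (the methoxy member); with its sign, the difference is +6.4 kcal/mol before and +5.7 kcal/mol after the change, 0.7 kcal/mol apart.

In this class, where 112 pairs of 157 reactions are counted, the median sizes are 16.8 kcal/mol for the shift of a reaction energy and 0.4 kcal/mol for the change of a difference; in eight pairs out of ten the change stays at 0.7 kcal/mol or less; for the 92 pairs that can be ranked in electronic energy, the ranking in free energy is the same in 90, reversed in none and too close to call in 2; the pairs counted for the class include this pair.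

For a pair of the class that was not counted, carry the difference in electronic energy over unchanged; eight times out of ten the difference in free energy lies within 0.7 kcal/mol of that; the lower member stays the lower in 90 of 92 pairs that can be ranked; single reaction energies are shifted at least twice as much, 16.8 kcal/mol against 0.4 kcal/mol in the median; whether the harmonic treatment is right in itself, these counts do not say.

For this pair the rule is off by 0.7 kcal/mol, a miss within the 0.7 kcal/mol that covers eight pairs in ten; and the ethyl member keeps the lower reaction energy from electronic energy to free energy.

How often such an estimate holds was counted on some computed cases of the class; for further cases it may hold less often.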